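What happens to the atoms of this molecule when its azide group meets the ring nitrogen beside it, and how high is the barrier of that step?

Take the drawing as it stands: `CC(=O)Oc1cc[c:2]([N:8]=[N+:1]=[N-:9])[n:3]c1>>CC(=O)Oc1cc[c:2]2[n:8][n:1][n:9][n:3]2c1`. The reactant is a pyridine ring that carries two groups. C2 bears the azide group through N8, and the ring nitrogen N3 is the direct neighbour of C2. The acetate ester group stands on the ring carbon across from C2, with one ring carbon between it and N3. The step drawn here, read from left to right, is an azide-tetrazole ring closure.

Now follow the azide chain. N8 is bonded to C2 and to the central atom N1, which carries the formal positive charge, and the end atom N9 carries the formal negative charge. In the step, N3-N9 forms, joining the end of the chain to the ring nitrogen. C2-N8 gains double-bond character. The product has a ring of five atoms, C2, N8, N1, N9 and N3, fused to the six-membered ring along the C2-N3 bond, and its drawing carries no formal charges.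

No structure was relaxed in a solvent model: each such model acts on the gas-phase geometries as they are; the zero of every barrier is the reactant at its lowest located minimum; all barriers rest on electronic energies from B3LYP-D3(BJ)/def2-SVP. For this step the calculation gives a barrier of 20.6 kcal/mol in the gas phase and of 20.2 kcal/mol in a conductor-like polarizable continuum model of acetonitrile; the shift with the change of medium is -0.4 kcal/mol. With 414 steps of this class counted, the shift of the barrier has -1.2 kcal/mol as its median and -1.8 kcal/mol to -0.5 kcal/mol as the span of eight in ten; this step is one of the counted; it lies above that span. As for a further step of this class, the barrier in the gas phase less 1.2 kcal/mol serves as the estimate of the one in the conductor-like model of acetonitrile, the margin being 0.7 kcal/mol, the span's greatest distance from the median; such a margin leaves the continuum model's own error aside; more than half of the median shift is margin here (0.7 kcal/mol of 1.2 kcal/mol): the direction carries to a further step, the size much less so. Carried out on this step, the rule gives 20.6 kcal/mol less 1.2 kcal/mol, that is 19.4 kcal/mol; the barrier computed in the conductor-like model of acetonitrile is 20.2 kcal/mol, so that 0.8 kcal/mol lies between the two, outside the margin; the barrier in the gas phase, left as it is, lies 0.4 kcal/mol from the value computed in the conductor-like model of acetonitrile: nearer than the rule's estimate.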